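In the step `O=C(C(F)(F)F)[C:9](/[CH:4]=[CH:8]/COC[CH:3]=[CH2:2])=[CH2:1]>>O=C(C(F)(F)F)[C:9]1=[CH:4][C@@H:8]2COC[C@H:3]2[CH2:2][CH2:1]1`, a ketone carbonyl bearing a trifluoromethyl group sits on C9, next to the methylene end C1 of the diene C1, C9, C4, C8. As drawn, from left to right, this step is an intramolecular Diels-Alder reaction. The reactant is one open chain that holds both partners of the step. At one end of the chain stands the diene, at the other the terminal alkene C3-C2, in which C2 is a methylene end and C3 carries one hydrogen. C8, the far end of the diene, carries one hydrogen and a methylene group. That methylene group is joined to the ether oxygen, and a second methylene group links the oxygen to C3. The product is a bicyclic trifluoromethyl ketone with its carbonyl on C9. Its six-membered carbocycle consists of C1, C2, C3, C8, C4 and C9, and a five-membered ring of C3, C8, the two methylene groups and the ether oxygen is fused to it at C8-C3. Two bonds form: C8-C3 is a new bond, and C1-C2 is a new bond. Each of C9-C1, C8-C4 and C3-C2 drops to a single bond, and C4-C9 rises to a double bond. C1 and C2 are ring methylene groups in the product. C8 and C3 are the ring-fusion atoms, each with one hydrogen and a configuration given in the drawing. One set of geometries, optimised at B3LYP-D3(BJ)/def2-SVP, serves both levels; by reaction energy is meant the difference between the reactant and the product, each at its lowest located minimum; electronic energies in the gas phase are used throughout. The reaction energy of this step is -33.9 kcal/mol at B3LYP/def2-SVP, -38.8 kcal/mol at B3LYP-D3(BJ)/def2-SVP; that is a shift of -4.9 kcal/mol. For this class (360 counted steps), the shift has its median at -5.7 kcal/mol; -7.7 kcal/mol to -2.5 kcal/mol holds eight of ten; among those counted, this step lies inside that span. On a further step of the class, take 5.7 kcal/mol off its reaction energy at B3LYP/def2-SVP to estimate the one at B3LYP-D3(BJ)/def2-SVP, give or take 3.2 kcal/mol, that span's farthest reach from its median; the margin tells how well the one level can stand in for the other in this class, not how accurate either is. Worked on this step, -33.9 kcal/mol less 5.7 kcal/mol makes -39.6 kcal/mol, against -38.8 kcal/mol at B3LYP-D3(BJ)/def2-SVP, a gap of 0.8 kcal/mol, inside the margin.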